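The bonds to be made and broken are read from the drawn step `[CH2:1]=[O+:8][O-:3].CSc1ccc([CH:4]=[CH2:7])cc1>>CSc1ccc([C@@H:4]2[O:3][O:8][CH2:1][CH2:7]2)cc1`. The step drawn here, read from left to right, is a 1,3-dipolar cycloaddition of a carbonyl oxide to an alkene. The carbonyl oxide `[CH2:1]=[O+:8][O-:3]` is a three-atom chain: C1, a methylene carbon, is double-bonded to O8, which carries the formal positive charge, and O8 is joined to the terminal O3, which carries the formal negative charge. The alkene `CSc1ccc([CH:4]=[CH2:7])cc1` is a styrene with a methylsulfanyl group para to the vinyl group; its C4 is bonded to the benzene ring and carries one hydrogen, and its C7 is a methylene end. The product `CSc1ccc([C@@H:4]2[O:3][O:8][CH2:1][CH2:7]2)cc1` is a neutral cyclic peroxide with a saturated five-membered ring. C1-C7 is a new bond between the two methylene carbons, and O3-C4 is a new bond between the terminal oxygen and the benzylic carbon. C1-O8 drops to a single bond, and C7-C4 drops to a single bond. The formal charges on O8 and O3 are gone on the product side. C4 bears four different substituents in the product, its hydrogen, the aryl ring, O3 and C7, and is drawn with one configuration. The comparison is of electronic energies in the gas phase; reaction energies are differences between the separate, relaxed molecules of the two sides; only the level of the energy changes: the geometries are those of B3LYP-D3(BJ)/def2-SVP. This step's reaction energy reads -65.5 kcal/mol at B3LYP-D3(BJ)/def2-SVP and -70.0 kcal/mol at ωB97M-V/def2-TZVP, a shift of -4.5 kcal/mol. Over 241 counted steps of this class, the shift has its median at -4.2 kcal/mol; -5.1 kcal/mol to -3.0 kcal/mol holds eight of ten; among those counted, this step lies inside that span. Given a further step of the class, the reaction energy at ωB97M-V/def2-TZVP is estimated as the one at B3LYP-D3(BJ)/def2-SVP less 4.2 kcal/mol, usually to within 1.2 kcal/mol (how far the span above reaches from its median); the margin is on the shift between the two levels alone, not on how accurate either level is. Applied to this step, the rule turns -65.5 kcal/mol into -69.7 kcal/mol (less 4.2 kcal/mol), against -70.0 kcal/mol at ωB97M-V/def2-TZVP; the difference, 0.3 kcal/mol, is inside the margin.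

How often such an estimate holds was counted on some computed cases of the class; for further cases it may hold less often.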